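`c1cncc(/[CH:8]=[CH:3]\[CH2:4][SiH3:7])c1`

The silyl group sits on C4, a methylene carbon. C4 is bonded to C3, and C3 is joined by a double bond to C8, which carries the pyridine ring. The step as drawn is `c1cncc(/[CH:8]=[CH:3]\[CH2:4][SiH3:7])c1>>c1cncc([C@@H:8]([SiH3:7])[CH:3]=[CH2:4])c1`. On the right-hand side, the silyl group sits on C8, beside the pyridine ring and a vinyl group made of C3 and C4. C8 there bears four different groups, so it is a stereocentre.

The drawing also shows which bonds change. Si7-C4 breaks and Si7-C8 forms. C4-C3 rises to a double bond, and C3-C8 drops to a single bond. As drawn, from left to right, this step is a 1,3-silyl shift of an allylsilane.

What is the height of the saddle point between these two structures? What happens to that number when the kind of energy or the starting point of the count is changed? And where does the step end?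

The height comes first, and it needs a convention: energies are given in electronic energy at ωB97M-V/def2-TZVP//B3LYP-D3(BJ)/def2-SVP in the gas phase, unless something else is named, and a barrier is counted from the reactant at its lowest located minimum. For this shift of the silyl group, the calculation finds a 48.7 kcal/mol barrier in electronic energy above the reactant at its lowest located minimum at ωB97M-V/def2-TZVP//B3LYP-D3(BJ)/def2-SVP in the gas phase.

What does the next kind of energy give? With zero-point energy, the step has a 47.6 kcal/mol barrier in electronic energy with zero-point energy above the reactant at its lowest located minimum at ωB97M-V/def2-TZVP//B3LYP-D3(BJ)/def2-SVP in the gas phase. Enthalpy gives a 47.2 kcal/mol barrier in enthalpy above the reactant at its lowest located minimum at ωB97M-V/def2-TZVP//B3LYP-D3(BJ)/def2-SVP in the gas phase.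

And free energy? The harmonic treatment gives a 48.5 kcal/mol barrier in free energy (harmonic, 1 atm) above the reactant at its lowest located minimum at ωB97M-V/def2-TZVP//B3LYP-D3(BJ)/def2-SVP in the gas phase. Going from electronic energy to free energy (harmonic, 1 atm) at B3LYP-D3(BJ)/def2-SVP in the gas phase moves the barrier, counted from the reactant at its lowest located minimum, by 0.2 kcal/mol, which counts as about the same. With the low modes treated after Grimme, the step has a 48.3 kcal/mol barrier in free energy (low modes after Grimme, 1 atm) above the reactant at its lowest located minimum at ωB97M-V/def2-TZVP//B3LYP-D3(BJ)/def2-SVP in the gas phase. Going from electronic energy to free energy (low modes after Grimme, 1 atm) at B3LYP-D3(BJ)/def2-SVP in the gas phase moves the barrier, counted from the reactant at its lowest located minimum, by 0.4 kcal/mol, which counts as about the same.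

What does the standard state contribute? The standard state of a free energy for dissolved species is the reference concentration assigned to each of them, a fixed amount of substance per litre. On that footing, the harmonic treatment gives a 48.5 kcal/mol barrier in free energy (harmonic, 1 M) above the reactant at its lowest located minimum at ωB97M-V/def2-TZVP//B3LYP-D3(BJ)/def2-SVP in the gas phase. The treatment after Grimme gives a 48.3 kcal/mol barrier in free energy (low modes after Grimme, 1 M) above the reactant at its lowest located minimum at ωB97M-V/def2-TZVP//B3LYP-D3(BJ)/def2-SVP in the gas phase.

From where is the barrier counted? Every value so far uses the zero named in the convention. The minimum at the reactant end of the path is a starting point of its own. Counted from there, the step has a 48.2 kcal/mol barrier in electronic energy above the minimum at the reactant end of the path at ωB97M-V/def2-TZVP//B3LYP-D3(BJ)/def2-SVP in the gas phase.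

Where does the step lead?

The step has a reaction energy of 3.5 kcal/mol in electronic energy between the minima at the two ends of the path at ωB97M-V/def2-TZVP//B3LYP-D3(BJ)/def2-SVP in the gas phase.

The step shows a reaction energy of 4.6 kcal/mol in electronic energy between the minima at the two ends of the path at B3LYP-D3(BJ)/def2-SVP in the gas phase.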